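Six atoms make up the ring in which the bonds change when the diene `C1[CH:1]=[CH:9][CH:4]=[CH:6]1` meets the dienophile `COC(=O)[C:3](OC(C)=O)=[CH2:7]`: C1, C9, C4 and C6 of the diene, C7 and C3 of the dienophile. The reaction as drawn is `C1[CH:1]=[CH:9][CH:4]=[CH:6]1.COC(=O)[C:3](OC(C)=O)=[CH2:7]>>COC(=O)[C@@:3]1(OC(C)=O)[C@@H:6]2C[C@@H:1]([CH:9]=[CH:4]2)[CH2:7]1`. C1-C7 forms between one terminus of the diene and the methylene end of the dienophile, and C6-C3 forms between the other terminus and the carbon that carries the methoxycarbonyl group and the acetoxy group. Within the ring, C1-C9, C4-C6 and C7-C3 each drop to a single bond, and C9-C4 rises to a double bond. The ring methylene group of the diene stays outside these six atoms, and in the product it bridges C1 and C6.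

The same bonds form on both paths, and the fork lies in a name: endo or exo. The reference group is the methoxycarbonyl group on C3. On the endo path it points towards the two inner carbons of the diene, on the exo path away from them. The two products differ in the configuration at C3: `COC(=O)[C@:3]1(OC(C)=O)[CH2:7][C@@H:1]2[CH:9]=[CH:4][C@H:6]1C2` from the endo path and `COC(=O)[C@@:3]1(OC(C)=O)[CH2:7][C@@H:1]2[CH:9]=[CH:4][C@H:6]1C2` from the exo path. On both paths the non-reacting carbonyl group on C3 has its oxygen on the same side of its bond to C3 as the double bond C7-C3, the s-cis arrangement.

Where the progress of a bond is at issue, by bond order is meant the Wiberg bond order in the IAO basis, by charge the IAO charge, at B3LYP-D3(BJ)/def2-SVP. How long are the two new bonds at each transition state? Does either one stand differently on the two paths? How high is each barrier, and which name comes with which?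

The endo path has lengths of 2.09 Å for C1-C7 and 2.39 Å for C6-C3 at the endo transition state. The exo path, built from the same two molecules, has lengths of 1.98 Å for C1-C7 and 2.56 Å for C6-C3 at the exo transition state.

How high do these two transition states lie? Unless the sentence names something else, read every energy as electronic energy at ωB97M-V/def2-TZVP on geometries from B3LYP-D3(BJ)/def2-SVP in the gas phase and every barrier as measured from the separated molecules. In the calculation, from the endo path to the exo path the barrier in electronic energy above the separated molecules at ωB97M-V/def2-TZVP//B3LYP-D3(BJ)/def2-SVP in the gas phase goes up by 3.3 kcal/mol, from 13.8 kcal/mol to 17.1 kcal/mol. With both barriers in hand, the endo path is favoured over the exo path, of the paths computed.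

What sets the two transition states apart? Across the pair, C1-C7 at the exo transition state, 1.98 Å, is shorter than that bond at the endo transition state, 2.09 Å. For the other new bond, C6-C3 at the exo transition state, 2.56 Å, is longer than that bond at the endo transition state, 2.39 Å. At the exo transition state, how do the two new bonds compare? At the exo transition state, C6-C3 is less advanced than C1-C7. Where do the transition states stand along their paths? The transition state is early in both paths. For the four carbons that carry the new bonds, the two paths are about the same in the charge on C1, the charge on C6, the charge on C7 and the charge on C3, all at the transition state. For the two products, the reaction energy in electronic energy between the separate, relaxed molecules of the two sides at ωB97M-V/def2-TZVP//B3LYP-D3(BJ)/def2-SVP in the gas phase on the endo path, -32.7 kcal/mol, and that on the exo path, -33.3 kcal/mol, are about the same. Beside the first pair of barriers stands a second, in which the barrier in electronic energy above the separated molecules at B3LYP-D3(BJ)/def2-SVP in the gas phase on the exo path, 9.0 kcal/mol, is higher than that on the endo path, 7.9 kcal/mol.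

Does the C1-C7 distance at the transition state go along with the barrier in this pair?

In this pair the lower barrier in electronic energy above the separated molecules at ωB97M-V/def2-TZVP//B3LYP-D3(BJ)/def2-SVP in the gas phase goes with the longer C1-C7 distance at the transition state.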